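What bonds does the step `CC(=O)[CH:9]=[N+:1]=[N-:7].CC[C:8](C)=[S:2]>>CC[C@@:8]1(C)[N:7]=[N:1][C@@H:9](C(C)=O)[S:2]1` make and break, how far is its barrier corrected, and what margin belongs on a further step of its class?

Two new bonds have to be made, C9-S2 and N7-C8, and no bond breaks outright; C9-N1 drops to a single bond, and S2-C8 drops to a single bond. The step drawn here, read from left to right, is a 1,3-dipolar cycloaddition of a diazo compound to a thiocarbonyl group.

In the diazo ketone `CC(=O)[CH:9]=[N+:1]=[N-:7]`, C9 carries one hydrogen and an acetyl group and is double-bonded to N1, which holds a formal positive charge; N1 is double-bonded in turn to the terminal N7, which holds a formal negative charge. In the thioketone `CC[C:8](C)=[S:2]`, C8 carries a methyl and an ethyl group and is double-bonded to S2.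

New in `CC[C@@:8]1(C)[N:7]=[N:1][C@@H:9](C(C)=O)[S:2]1` is a five-membered ring, with three of its atoms from the diazo chain C9, N1 and N7 and two from C8 and S2. Both formal charges are gone, and the two nitrogens of the ring share a double bond. C8 now bears methyl, ethyl, S2 and N7; C9 bears hydrogen, acetyl, S2 and N1; each is drawn as a stereocentre.

In this class two molecules meet at the saddle point; its barriers here are measured from the separated molecules, at B3LYP-D3(BJ)/def2-SVP, on that level's own geometries and harmonic frequencies, each gas ideal at 1 atm, 298.15 K. Zero-point energy, thermal enthalpy and entropy all change on the way up; the first two changes, and minus the temperature times the third, make the electronic barrier a free energy of activation. For this step the calculation gives 5.1 kcal/mol in electronic energy and 20.0 kcal/mol in free energy: its correction is +14.9 kcal/mol. Taken alone the entropy term amounts to +14.1 kcal/mol; joining two freely moving molecules into one unit at the saddle point trades translation and rotation for vibration. 44 steps counted for the class: a median correction of +14.4 kcal/mol, four in five between +13.7 kcal/mol and +14.9 kcal/mol; this step's correction lies at the upper end of that range. To estimate a further step of this class, add 14.4 kcal/mol to its electronic barrier and expect to be within 0.7 kcal/mol, as for at least four in five counted steps. For this step the sum is 19.5 kcal/mol, the computed barrier 20.0 kcal/mol: a gap of 0.5 kcal/mol, inside the margin.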